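Which bonds have to be made and broken in `C[N+:2](C)(C)[N-:8][C:6](=[O:1])[c:3]1cccc([N+](=O)[O-])c1>>C[N:2](C)C.O=[N+]([O-])c1ccc[c:3]([N:8]=[C:6]=[O:1])c1`, and what barrier does the calculation give for that step?

Start with the labels: C3-N8 has to form, and C3-C6 and N8-N2 have to break. As drawn, from left to right, this step is a Curtius-type rearrangement of an N-acyl aminimide, the carbon group passing from the acyl carbon to nitrogen as the tertiary amine leaves.

Look at the reactant, `C[N+:2](C)(C)[N-:8][C:6](=[O:1])[c:3]1cccc([N+](=O)[O-])c1`. It is one neutral molecule carrying two opposite formal charges on neighbouring nitrogen atoms. N2 bears three methyl groups and the positive charge. N8, joined to N2, bears the negative charge and has one further neighbour, the carbonyl carbon C6. Besides N8, C6 holds a double bond to O1 and a single bond to C3. C3 belongs to a six-membered benzene ring, and that ring carries a nitro group at the position meta to C3, drawn with its own pair of opposite formal charges.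

The four atoms C3, C6, N8 and N2 stand in a row, and the two bonds that break lie at the two ends of that row. The new bond links C3 to N8, two atoms that share C6 as a neighbour in the reactant.

Two molecules come out. One is trimethylamine, `C[N:2](C)C`, with N2 now neutral. The other is the aryl isocyanate `[O:1]=[C:6]=[N:8][c:3]1cccc([N+](=O)[O-])c1`: the ring carbon C3 now bears N8 in place of C6, C6-N8 rises to a double bond, and N8 carries no charge.

Barriers from the reactant at its lowest located minimum, in electronic energy, in the gas phase, on geometries optimised at B3LYP-D3(BJ)/def2-SVP. +2.1 kcal/mol: by so much this step's barrier moves from B3LYP/def2-SVP, 35.9 kcal/mol, to B3LYP-D3(BJ)/def2-SVP, 38.0 kcal/mol. The moves of 33 steps computed alike in its class have the median +1.9 kcal/mol; eight of ten of those steps lie between +1.3 kcal/mol and +2.1 kcal/mol: this step lies at the upper edge of that span. For a next step of this class computed alike, add the class's median to its barrier at B3LYP/def2-SVP and allow 0.6 kcal/mol either way for the barrier at B3LYP-D3(BJ)/def2-SVP: for eight of ten or more of the counted steps the allowance was enough. With nothing added this step's barriers at B3LYP/def2-SVP and at B3LYP-D3(BJ)/def2-SVP lie 2.1 kcal/mol apart; with the median added the sum reads 37.8 kcal/mol and misses by 0.2 kcal/mol: within the allowance. This step is one of the 33 steps counted.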